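`Clc1ccccc1[C:9]1=[CH:1][CH:2]=[CH:4][CH2:7][S:3]1`

The drawing shows a ring with one sulfur in it and a chlorophenyl group hanging off it, its chlorine in the ortho position. That aryl group sits on C9, which is bonded to S3 and carries a double bond to C1. On the other side of S3 stands C7, a saturated methylene carbon attached to C4. The reaction as drawn is `Clc1ccccc1[C:9]1=[CH:1][CH:2]=[CH:4][CH2:7][S:3]1>>Clc1ccccc1[C:9](/[CH:1]=[CH:2]\[CH:4]=[CH2:7])=[S:3]`. As drawn, from left to right, this step is a six-electron ring opening of a 2H-thiopyran, in which the bond from sulfur to the saturated ring carbon breaks, to an open-chain thiocarbonyl compound with a cis middle double bond. On paper, S3-C7 breaks. S3-C9 rises to a double bond, C7-C4 rises to a double bond and C2-C1 rises to a double bond. Meanwhile C4-C2 drops to a single bond and C1-C9 drops to a single bond.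

From these structures one would expect the closed ring to be the favoured side. The forecaster reasoned that the sigma bond from sulfur to a saturated carbon was worth more than the weak pi bond of a thiocarbonyl. It thought that conjugation with the diene and the aryl ring would win back part of that loss. The forecaster expected the ortho chlorine to twist the aryl ring and limit its share. For the climb, the forecaster argued that a long, polarizable carbon-sulfur bond should stretch easily. It also reasoned that a full sigma bond had to go and that the product lay uphill, so the barrier should sit above the reaction energy.

Unless the sentence names something else, read every energy as electronic energy at ωB97M-V/def2-TZVP on geometries from B3LYP-D3(BJ)/def2-SVP in the gas phase and every barrier as measured from the reactant at its lowest located minimum. The saddle point between ring and open chain comes out at a 33.2 kcal/mol barrier above the reactant at its lowest located minimum, in electronic energy at ωB97M-V/def2-TZVP//B3LYP-D3(BJ)/def2-SVP in the gas phase. The blind forecast of 31.0 kcal/mol for the barrier in electronic energy above the reactant at its lowest located minimum at ωB97M-V/def2-TZVP//B3LYP-D3(BJ)/def2-SVP in the gas phase turned out 2.2 kcal/mol too low.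

That figure can be quoted in several ways. Zero-point energy is the vibrational energy a molecule keeps even at absolute zero. Including it, the calculation has a 31.8 kcal/mol barrier above the reactant at its lowest located minimum, in electronic energy with zero-point energy at ωB97M-V/def2-TZVP//B3LYP-D3(BJ)/def2-SVP in the gas phase. Enthalpy gives a 31.8 kcal/mol barrier above the reactant at its lowest located minimum, in enthalpy at ωB97M-V/def2-TZVP//B3LYP-D3(BJ)/def2-SVP in the gas phase. Free energy comes next, with a 31.5 kcal/mol barrier above the reactant at its lowest located minimum, in free energy (harmonic, 1 atm) at ωB97M-V/def2-TZVP//B3LYP-D3(BJ)/def2-SVP in the gas phase. A change of standard state gives a 31.5 kcal/mol barrier above the reactant at its lowest located minimum, in free energy (harmonic, 1 M) at ωB97M-V/def2-TZVP//B3LYP-D3(BJ)/def2-SVP in the gas phase. Handling the low modes differently brings a 31.7 kcal/mol barrier above the reactant at its lowest located minimum, in free energy (low modes after Grimme, 1 atm) at ωB97M-V/def2-TZVP//B3LYP-D3(BJ)/def2-SVP in the gas phase. The last variation, on the standard state again, gives a 31.7 kcal/mol barrier above the reactant at its lowest located minimum, in free energy (low modes after Grimme, 1 M) at ωB97M-V/def2-TZVP//B3LYP-D3(BJ)/def2-SVP in the gas phase.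

Now the method. One set of structures, the saddle point and the minima on both sides as optimised at B3LYP-D3(BJ)/def2-SVP, gives a barrier in electronic energy above the reactant at its lowest located minimum in the gas phase of 26.1 kcal/mol at B3LYP-D3(BJ)/def2-SVP, 31.9 kcal/mol at M06-2X/6-31G(d), 30.7 kcal/mol at PBE0-D3(BJ)/def2-SVP and 33.2 kcal/mol at ωB97M-V/def2-TZVP. Going from B3LYP-D3(BJ)/def2-SVP to M06-2X/6-31G(d)//B3LYP-D3(BJ)/def2-SVP, in electronic energy in the gas phase, raises the barrier, counted from the reactant at its lowest located minimum, by 5.8 kcal/mol. In the same comparison, going from B3LYP-D3(BJ)/def2-SVP to PBE0-D3(BJ)/def2-SVP//B3LYP-D3(BJ)/def2-SVP, in electronic energy in the gas phase, raises the barrier, counted from the reactant at its lowest located minimum, by 4.6 kcal/mol.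

The step ends at the open-chain thiocarbonyl compound. The opening costs a reaction energy of 19.3 kcal/mol between the reactant and the product, each at its lowest located minimum, in electronic energy at ωB97M-V/def2-TZVP//B3LYP-D3(BJ)/def2-SVP in the gas phase. The blind forecast of 12.0 kcal/mol for the reaction energy in electronic energy between the reactant and the product, each at its lowest located minimum at ωB97M-V/def2-TZVP//B3LYP-D3(BJ)/def2-SVP in the gas phase turned out 7.3 kcal/mol too low. The path has a reaction energy of 26.9 kcal/mol between the minima at the two ends of the path, in electronic energy at ωB97M-V/def2-TZVP//B3LYP-D3(BJ)/def2-SVP in the gas phase. The geometry method gives a reaction energy of 21.1 kcal/mol between the minima at the two ends of the path, in electronic energy at B3LYP-D3(BJ)/def2-SVP in the gas phase.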